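The two reactions, as drawn, are the propyl member, `CCC[C@H:2]1[CH2:5][C:6](=O)[O:7]1>>CCC[CH:2]=[O:7].O=[C:6]=[CH2:5]`, and the 4-(trifluoromethyl)phenyl member, `O=[C:6]1[CH2:5][C@H:2](c2ccc(C(F)(F)F)cc2)[O:7]1>>O=[C:6]=[CH2:5].FC(F)(F)c1ccc([CH:2]=[O:7])cc1`. The two reactions shown share their class: either one, taken from left to right as drawn, is a [2+2] cycloreversion of a beta-lactone to a ketene and a carbonyl compound.

The single change between the two structures is the group on C2: a propyl group in the propyl member, a 4-(trifluoromethyl)phenyl group in the 4-(trifluoromethyl)phenyl member. The left-hand side of each reaction holds one molecule, a beta-lactone whose four-membered ring is made of C2, C5, C6 and O7, with a carbonyl oxygen on C6 outside the ring. The right-hand side holds two molecules: the ketene, which contains C5 and C6, and an aldehyde, which contains C2 and O7. The bonds C5-C2 and O7-C6 are gone, and the ring is gone with them. C5-C6 rises to a double bond, and C2-O7 rises to a double bond. C2 is a stereocentre on the left-hand side and none on the right-hand side, where it is the aldehyde carbon. The changed group is bonded directly to C2, an atom whose bonds change, on both sides of each reaction. In the propyl member, the chain is joined to C2 through a methylene end. In the 4-(trifluoromethyl)phenyl member, a carbon of the benzene ring is joined to C2, and the trifluoromethyl group stands further off, at the para position of that ring. The ketene carries neither group.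

A difference of 1.0 kcal/mol or less is too close to call; above that, the lower reaction energy is the more negative or less positive one; reactants and products keep the structures optimised at B3LYP-D3(BJ)/def2-SVP, where their harmonic frequencies are computed as well; neither the level nor the medium changes: each number is a reaction energy at B3LYP-D3(BJ)/def2-SVP in the gas phase; both reaction energies are defined alike: the difference between the separate, relaxed molecules of the two sides, with the left-hand side subtracted; the conditions behind a free energy are an ideal gas at 1 atm for each molecule, and 298.15 K; where one molecule becomes two, vibration is traded for the free motion of a further molecule, and the entropy so gained puts the reaction energy in free energy below the electronic one. The reaction energies in electronic energy are 30.9 kcal/mol (the propyl member) and 27.1 kcal/mol (the 4-(trifluoromethyl)phenyl member): a difference of 3.8 kcal/mol, and the 4-(trifluoromethyl)phenyl member lies lower. In free energy the reaction energy of the propyl member is 13.0 kcal/mol and that of the 4-(trifluoromethyl)phenyl member 10.6 kcal/mol; the difference comes to 2.4 kcal/mol, and the lower value belongs to the 4-(trifluoromethyl)phenyl member. The difference, the 4-(trifluoromethyl)phenyl member's reaction energy less the propyl member's, is what a formal exchange would cost or give: the 4-(trifluoromethyl)phenyl member's reaction forwards together with the propyl member's backwards. The propyl member's reaction energy shifts by -17.9 kcal/mol between electronic energy and free energy; the 4-(trifluoromethyl)phenyl member's shifts by -16.5 kcal/mol; with its sign, the difference is -3.8 kcal/mol before and -2.4 kcal/mol after the change, 1.4 kcal/mol apart. The count for this class covers 170 pairs built from 138 reactions: signs aside, the median is 17.6 kcal/mol for a reaction energy's shift and 0.6 kcal/mol for a difference's change, and 1.1 kcal/mol bounds the change in eight pairs out of ten; a lower member can be named in electronic energy in 136 pairs: in free energy the same member is lower in 124, the other in none, and the call is too close in 12; this pair is one of the pairs counted for the class. Given a further pair from this class, take the difference in free energy to be its value in electronic energy: within 1.1 kcal/mol of that value eight times out of ten; of the 136 ranked pairs the ranking survives in 124; single reaction energies are shifted at least twice as much, 17.6 kcal/mol against 0.6 kcal/mol in the median; the counts compare one setting with the other and give no verdict on the harmonic treatment. This pair: a change of 1.4 kcal/mol in the difference, outside the 1.1 kcal/mol that covers eight pairs in ten; and the 4-(trifluoromethyl)phenyl member keeps the lower reaction energy from electronic energy to free energy.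

How often such an estimate holds was counted on some computed cases of the class; for further cases it may hold less often.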